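Student: When somebody quotes the barrier for this substitution, which number do they mean?

Tutor: Start with the drawing, `CC(C)(C)[S-:1].C=C[CH2:2][F:6]>>C=C[CH2:2][S:1]C(C)(C)C.[F-:6]`. The sulfur S1 carries the negative charge and sits on a tert-butyl group. The carbon C2 is a methylene group with the fluorine F6 on one side and a vinyl group on the other. S1-C2 forms and C2-F6 breaks, and the fluorine leaves as an anion.

A forecaster who saw only these structures reasoned as follows. It thought that the thiolate is a soft, polarizable nucleophile that would give up little of its solvation on approach. The branching next to sulfur should cost something, but the forecaster judged the cost small at a primary carbon. The vinyl neighbour was expected to stabilise the transition state. Against all this, the forecaster argued that fluoride is a poor leaving group, with a strong bond to carbon and an anion poorly stabilised in a non-protic medium. For the reaction energy, the forecaster reasoned that a strong bond is traded for a weaker one, while the charge would pass to a small ion that the continuum solvates much better.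

Now a convention is needed: what follows is electronic energy at ωB97M-V/def2-TZVP on geometries from B3LYP-D3(BJ)/ma-def2-SVP (with p functions on hydrogen) in a conductor-like polarizable continuum model of acetonitrile wherever nothing else is named, with each barrier counted from the separated molecules; the geometries were optimised in that medium too. With the two molecules apart as the zero, the calculation finds a 22.4 kcal/mol barrier in electronic energy above the separated molecules at ωB97M-V/def2-TZVP//B3LYP-D3(BJ)/ma-def2-SVP (with p functions on hydrogen) in a conductor-like polarizable continuum model of acetonitrile. On that height, the blind forecast of 22.0 kcal/mol for the barrier in electronic energy above the separated molecules at ωB97M-V/def2-TZVP//B3LYP-D3(BJ)/ma-def2-SVP (with p functions on hydrogen) in a conductor-like polarizable continuum model of acetonitrile was 0.4 kcal/mol too low, which counts as a hit. Across the whole step, the products come out with a reaction energy in electronic energy between the separate, relaxed molecules of the two sides at ωB97M-V/def2-TZVP//B3LYP-D3(BJ)/ma-def2-SVP (with p functions on hydrogen) in a conductor-like polarizable continuum model of acetonitrile that comes to -9.7 kcal/mol. The blind forecast of -14.0 kcal/mol for the reaction energy in electronic energy between the separate, relaxed molecules of the two sides at ωB97M-V/def2-TZVP//B3LYP-D3(BJ)/ma-def2-SVP (with p functions on hydrogen) in a conductor-like polarizable continuum model of acetonitrile was 4.3 kcal/mol too low.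

The same saddle point can be counted from a second starting point as well. Thiolate and allyl fluoride meet, and the optimised structures then show a 25.1 kcal/mol barrier in electronic energy above the complex of the two partners at ωB97M-V/def2-TZVP//B3LYP-D3(BJ)/ma-def2-SVP (with p functions on hydrogen) in a conductor-like polarizable continuum model of acetonitrile. At the level of the geometries themselves, counted from the complex of the two partners the barrier in electronic energy at B3LYP-D3(BJ)/ma-def2-SVP (with p functions on hydrogen) in a conductor-like polarizable continuum model of acetonitrile is 2.1 kcal/mol higher than counted from the separated molecules. One caution: in a basis of this size each partner borrows the other's basis functions once the two are close, which lowers the complex and the transition state by a few kcal/mol against the separated molecules (basis-set superposition).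

The last thing to vary is the level of theory: keeping the structures of the saddle point and of the minima on both sides as B3LYP-D3(BJ)/ma-def2-SVP (with p functions on hydrogen) gave them, the barrier in electronic energy above the separated molecules in a conductor-like polarizable continuum model of acetonitrile is 14.7 kcal/mol at B3LYP-D3(BJ)/ma-def2-SVP (with p functions on hydrogen), 15.3 kcal/mol at B3LYP-D3(BJ)/def2-TZVP, 19.3 kcal/mol at PBE0-D3(BJ)/def2-TZVP, 22.7 kcal/mol at ωB97X-D/def2-TZVP and 22.4 kcal/mol at ωB97M-V/def2-TZVP.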